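The forecaster saw the structures on both sides of the step, the bonds that change, the level and the medium, and it saw no number of the calculation. The reaction as drawn is `CC(C)(C)C=[C:8]=[O:9].O=[C:1]=[CH:7]Br>>CC(C)(C)/C=[C:8]1\[O:9][C:1](=O)[C@@H:7]1Br`. The step drawn here, read from left to right, is a [2+2] cycloaddition of two ketenes to a 4-alkylidene beta-lactone (the diketene type). Partner A is `CC(C)(C)C=[C:8]=[O:9]`, which bears C8 and O9, and partner B is `O=[C:1]=[CH:7]Br`, which bears C1 and C7. Read from the drawing, C7-C8 and C1-O9 are the two new bonds. C7-C1 drops to a single bond, and so does C8-O9. The bromine stays on C7, and the tert-butyl group stays on the carbon outside the ring. The product holds a four-membered ring.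

The forecaster reasoned that the ring would not close evenly. It mistook C8, which as a ketene's central carbon is electrophilic, for the nucleophilic site and expected it to attack C7. On that mistaken premise, the forecaster thought that the bromine should draw electron density away from C7 and make it the more electrophilic terminal position, though C7 in fact remains the nucleophilic carbon of its ketene. The forecaster inferred that O9 would then close onto C1, the central carbon of its ketene, and that this second bond would lag well behind the first. On the same premise, the forecaster reasoned that the bromine should keep the barrier down by making partner B a good electrophile. For the transition state, the forecaster expected C7-C8 to be substantially formed and C1-O9 to be still long. The forecaster concluded that the overall progress would be intermediate and that the transition state would be central.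

In the calculation, the path runs in one stage, through a saddle point with a single imaginary frequency of 416i cm-1. Of the stretching of the two forming bonds in the imaginary mode, C7-C8 makes up 78%, and of the stretching of the two forming bonds in the imaginary mode, C1-O9 makes up 22%. The optimised saddle point has C7-C8 measuring 1.81 Å at the transition state, and the forecast of 2.05 Å for C7-C8 is 0.24 Å longer than the calculated value. The path closes on C7-C8 measuring 1.50 Å at the product end of the path. The ring bond to oxygen shows C1-O9 measuring 2.44 Å at the transition state. The forecast of 2.45 Å for C1-O9 is 0.01 Å longer than the calculated value and counts as a hit. At the close of the path stands C1-O9 measuring 1.39 Å at the product end of the path.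

Next comes the electronic structure of the saddle point. Bond orders are Wiberg bond orders in the IAO basis and charges are IAO charges, at B3LYP-D3(BJ)/def2-SVP. The two new bonds carry a bond order of 0.53 for C7-C8 at the transition state and a bond order of 0.12 for C1-O9. The two drawn double bonds carry a bond order of 1.30 for C7-C1 and a bond order of 1.52 for C8-O9. C7-C8 stands at 53% of its change in bond order, while C1-O9 stands at 12% of its change in bond order. The two forming bonds have made 32% of their change in bond order on average, and the step has a synchronicity of 0.36 at the transition state. As for the position of the saddle point on the path, the blind forecast that the transition state would be central does not hold: this is an early transition state.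

The energies remain. What follows is electronic energy at ωB97M-V/def2-TZVP on geometries from B3LYP-D3(BJ)/def2-SVP in the gas phase wherever nothing else is named, with each barrier counted from the complex of the two partners. Reaching the saddle point costs each partner a price in shape, and the electronic distortion energy of partner A at B3LYP-D3(BJ)/def2-SVP in the gas phase, 18.6 kcal/mol, is larger than that of partner B, 9.1 kcal/mol. The two partners in those shapes meet with an electronic interaction energy of -10.6 kcal/mol between the two distorted partners at the transition state at B3LYP-D3(BJ)/def2-SVP in the gas phase. The 18.6 kcal/mol of electronic energy to distort partner A, the 9.1 kcal/mol of electronic energy to distort partner B and the electronic interaction energy of -10.6 kcal/mol between them add up to the barrier of 17.1 kcal/mol in electronic energy above the separated molecules at B3LYP-D3(BJ)/def2-SVP in the gas phase. Across the whole step stands a reaction energy in electronic energy between the minima at the two ends of the path at ωB97M-V/def2-TZVP//B3LYP-D3(BJ)/def2-SVP in the gas phase that comes to -27.4 kcal/mol. The climb to the saddle point comes out as a barrier of 23.3 kcal/mol in electronic energy above the complex of the two partners at ωB97M-V/def2-TZVP//B3LYP-D3(BJ)/def2-SVP in the gas phase. The blind forecast of 22.0 kcal/mol for the barrier in electronic energy above the complex of the two partners at ωB97M-V/def2-TZVP//B3LYP-D3(BJ)/def2-SVP in the gas phase lies 1.3 kcal/mol under the calculated value and counts as a hit.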